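As drawn, `[CH:8]#[N+:4][NH-:5].CC[C:6](C(=O)OC)=[CH2:3]>>CC[C@@:6]1(C(=O)OC)[CH:8]=[N:4][NH:5][CH2:3]1` has an ethyl group and a methyl ester group on C6, two hydrogens on its partner C3, one hydrogen on C8 and one on N5. As drawn, from left to right, this step is a 1,3-dipolar cycloaddition of a nitrile imine to an alkene.

Where do the formal charges stand in the nitrile imine `[CH:8]#[N+:4][NH-:5]`? Its chain runs C8, N4, N5, with a triple bond between C8 and N4; N4 carries the formal positive charge and N5 the formal negative one. In the alkene `[CH2:3]=[C:6](CC)C(=O)OC`, a double bond joins C6 to the methylene end C3.

Which bonds change? Two bonds form. C8-C6 forms, joining the carbon end of the nitrile imine to the carbon that bears the ester group. N5-C3 forms, joining the nitrogen end to the methylene end. C6-C3 drops to a single bond, and C8-N4, triple in the drawing, drops to a double bond.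

What is the product? `CC[C@@:6]1(C(=O)OC)[CH:8]=[N:4][NH:5][CH2:3]1` is a five-membered ring of C6, C8, N4, N5 and C3 with no formal charges, and C6 is drawn with one configuration.

Barriers are told in electronic energy, at B3LYP-D3(BJ)/def2-SVP; every structure stays as optimised in the gas phase; a solvent model changes the energy alone; a barrier is counted from the separated molecules.

For this step a barrier of 2.2 kcal/mol in the gas phase stands beside one of 3.6 kcal/mol in a conductor-like polarizable continuum model of acetonitrile, and the shift is +1.4 kcal/mol.

With 217 steps of this class counted, the median of the shifts is +2.2 kcal/mol, and +1.4 kcal/mol to +3.0 kcal/mol is the span of eight in ten; this step, itself counted, lies at the lower edge of that span.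

When a further step of the class is taken up, the barrier in the conductor-like model of acetonitrile is estimated as the one in the gas phase plus 2.2 kcal/mol; the margin that goes with the estimate is 0.8 kcal/mol, the farthest that the span runs from its median; the margin speaks of the shift alone and leaves open whether the continuum model is right.

Taking this step as the case, 2.2 kcal/mol plus 2.2 kcal/mol is 4.4 kcal/mol; the barrier computed in the conductor-like model of acetonitrile is 3.6 kcal/mol, and that leaves 0.8 kcal/mol, inside the margin; with nothing added the gap would be 1.4 kcal/mol.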